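What can be read off the drawings before any number is asked for? The amino member is `C/[CH:3]=[C:8](O)/[N:7]=[C:9](\N)O`, the methyl member `C/[CH:3]=[C:8](O)/[N:7]=[C:9](\C)O`. Each holds a chain of four reacting atoms, C3, C8, N7 and C9, and the two ends must meet: C9-C3 forms and a ring of four atoms closes, as in `C/[CH:3]=[C:8](O)/[N:7]=[C:9](\N)O>>C[CH:3]1[C:8](O)=[N:7][C:9]1(N)O`. C3 bears a methyl group and a hydrogen, C8 a hydroxyl group, C9 a hydroxyl group and the one group that varies. That group therefore sits directly on an atom that gains a bond.

What would such a change do? The forecaster reasoned that the lone pair of the amino group conjugates into the double bond between C9 and N7 and stabilises the open chain. It argued that the ends would have to twist and that C9 would have to pyramidalise on the way to closure, which should break this conjugation. The stabilisation of the open form was expected to be paid back as barrier. The forecaster thought that the methyl group would offer no such stabilisation, and it judged any help from the amino group to the new bond to be secondary.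

What has to be fixed before an energy means anything? The convention: barriers are counted from the minimum at the reactant end of the path; unless something else is named they are given in electronic energy, in the gas phase, at ωB97M-V/def2-TZVP//B3LYP-D3(BJ)/def2-SVP. On the two barriers side by side: the blind forecast that the methyl member would have the lower barrier holds: the barrier in electronic energy above the minimum at the reactant end of the path at ωB97M-V/def2-TZVP//B3LYP-D3(BJ)/def2-SVP in the gas phase for the methyl member, 32.5 kcal/mol, is lower than that for the amino member, 43.3 kcal/mol. How wide is the separation? The calculation gives that the barrier in electronic energy above the minimum at the reactant end of the path at ωB97M-V/def2-TZVP//B3LYP-D3(BJ)/def2-SVP in the gas phase of the amino member lies 10.8 kcal/mol above that of the methyl member.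

Now the two saddle points. The varied group stands on C9. The bond to ask about is C9-C3, and the question is how long it is; the calculation gives that C9-C3 at the transition state of the methyl member, 2.15 Å, and that bond at the transition state of the amino member, 2.16 Å, are about the same. Where along the path does each saddle point lie? According to the calculation, the transition state is central in both members.

What charge do the two ends carry there? One definition is needed: by bond order is meant the Wiberg bond order in the IAO basis, by charge the IAO charge, at B3LYP-D3(BJ)/def2-SVP. At the atom bearing the varied group, the calculation finds that the charge on C9 at the transition state of the methyl member, 0.39 e, is more negative than that at the transition state of the amino member, 0.47 e. At the other end, it finds that the charge on C3 at the transition state of the amino member, -0.30 e, is more negative than that at the transition state of the methyl member, -0.27 e.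

Where does each step end? In the calculation, the reaction energy in electronic energy between the minima at the two ends of the path at ωB97M-V/def2-TZVP//B3LYP-D3(BJ)/def2-SVP in the gas phase for the methyl member, 5.5 kcal/mol, is lower than that for the amino member, 12.5 kcal/mol.

How do the climbs look at the level of the geometries themselves? The calculation gives a 45.0 kcal/mol barrier in electronic energy above the minimum at the reactant end of the path at B3LYP-D3(BJ)/def2-SVP in the gas phase for the amino member. Beside it stands a 33.7 kcal/mol barrier in electronic energy above the minimum at the reactant end of the path at B3LYP-D3(BJ)/def2-SVP in the gas phase for the methyl member.

One question is left, the size of the separation: the blind forecast of 3.0 kcal/mol for the gap by which the methyl member would lie below the other, both barriers taken in electronic energy above the minimum at the reactant end of the path at ωB97M-V/def2-TZVP//B3LYP-D3(BJ)/def2-SVP in the gas phase, came out 7.8 kcal/mol too small.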